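`O=[CH:8][CH2:5][C:1]#[CH:3]`

Student: What happens to the barrier of this carbonyl-carbon shift when the hydrogen on C8 is replaced by a cyano group?

Tutor: Start with what the drawings tell you. The hydrogen member is `O=[CH:8][CH2:5][C:1]#[CH:3]>>O=[CH:8][CH:3]=[C:1]=[CH2:5]`, and the cyano member is `N#C[C:8](=O)[CH2:5][C:1]#[CH:3]>>N#C[C:8](=O)[CH:3]=[C:1]=[CH2:5]`. In both, C8 is a carbonyl carbon joined to the methylene carbon C5, and C5 is joined to the alkyne carbon C1, which is triply bonded to the terminal carbon C3. The bond C8-C3 forms and C8-C5 breaks. C5-C1 rises to a double bond, and C1-C3 drops to a double bond, which leaves an allene unit in the product. The reacting atoms form a ring of four atoms at the transition state. The group that varies sits on C8 itself, an atom that gains one bond and loses another.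

The forecaster expected the cyano group to help this shift. It reasoned that the group would make C8 more receptive to the approaching alkyne end. It also expected the group to weaken the C8-C5 bond that has to break. The forecaster concluded that the cyano member would have the lower barrier, and it guessed a size for the gap.

What follows is electronic energy at ωB97M-V/def2-TZVP on geometries from B3LYP-D3(BJ)/def2-SVP in the gas phase wherever nothing else is named, with each barrier counted from the minimum at the reactant end of the path. The blind forecast that the cyano member would have the lower barrier does not hold: the barrier in electronic energy above the minimum at the reactant end of the path at ωB97M-V/def2-TZVP//B3LYP-D3(BJ)/def2-SVP in the gas phase for the cyano member, 62.7 kcal/mol, is higher than that for the hydrogen member, 58.1 kcal/mol. On the size of the gap, the blind forecast of 4.0 kcal/mol for the gap by which the cyano member would lie below the other, both barriers taken in electronic energy above the minimum at the reactant end of the path at ωB97M-V/def2-TZVP//B3LYP-D3(BJ)/def2-SVP in the gas phase, came out 8.6 kcal/mol too large. From one member to the other, the barrier in electronic energy above the minimum at the reactant end of the path at ωB97M-V/def2-TZVP//B3LYP-D3(BJ)/def2-SVP in the gas phase of the cyano member lies 4.6 kcal/mol above that of the hydrogen member.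

Now look at each member's transition state. Bond orders are Wiberg bond orders in the IAO basis, at B3LYP-D3(BJ)/def2-SVP. Begin with the two bonds on C8, the atom that carries the group. At the transition state of the hydrogen member, C8-C3 is less advanced than C8-C5, and C8-C5 is further along than C8-C3 at the transition state of the cyano member. Setting the members side by side, the two members are about the same in the mean share of their change in bond order that the two forming and breaking bonds have made, the share of its change in bond order that C8-C3 has made and the share of its change in bond order that C8-C5 has made, all at the transition state. As for the place on the path, the transition state is central in both members.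

How evenly do the bonds change? The synchronicity at the transition state of the hydrogen member, 0.75, is larger than that at the transition state of the cyano member, 0.69.

And where does the step end? The reaction energy in electronic energy between the minima at the two ends of the path at ωB97M-V/def2-TZVP//B3LYP-D3(BJ)/def2-SVP in the gas phase for the hydrogen member, -4.4 kcal/mol, is higher than that for the cyano member, -8.1 kcal/mol.

One last pair is there for you to compare with the barriers above. The calculation also has a barrier of 55.7 kcal/mol in electronic energy above the minimum at the reactant end of the path at B3LYP-D3(BJ)/def2-SVP in the gas phase for the hydrogen member, and beside it stands a barrier of 58.8 kcal/mol in electronic energy above the minimum at the reactant end of the path at B3LYP-D3(BJ)/def2-SVP in the gas phase for the cyano member.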